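The forecaster thought at once of a swap of two oxygen atoms between two carbonyl carbons. I keep that thought and go to the structures myself. I have `CC(=O)O` and `O=CO`, and the product is `CC(=O)OC(O)O`. With labels the step is `C[C:5](=O)[OH:8].O[CH:1]=[O:7]>>C[C:5](=O)[O:7][CH:1](O)[OH:8]`. To fix the names: partner A is `[O:7]=[CH:1]O`, which bears C1 and O7, and partner B is `C[C:5](=O)[OH:8]`, which bears C5 and O8.

I list the changes. O8-C1 forms. C5-O7 forms. C5-O8 breaks. C1-O7 drops to a single bond. O8 keeps its hydrogen on the way. The atoms C1, O7, C5 and O8 close a ring of four atoms at the transition state. I commit to that ring and move on.

Now the forecast. The forecaster reasoned that a ring this small would align the electron flow poorly with the carbonyl pi systems. It reasoned that O7 would be a poor nucleophile, since it was thought to act as a neutral carbonyl oxygen. The forecaster argued that O8 could leave only by bonding to C1 as it goes. The forecaster held that no acidic hydrogen would be relayed around the ring, so the developing charge separation should stay unstabilised. From all this it expected a high barrier.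

On geometry the argument was brief. The forecaster judged that O8 would trade one carbon-oxygen single bond for another of similar strength. The forecaster assumed that the reaction would be roughly thermoneutral. The migration should then look nearly symmetric, with both bonds to O8 expected to be long and about equal. The saddle point was expected to be central.

Now I turn to the calculation, geometry before energy. At the saddle point the calculation gives 1.71 Å for O8-C1 and 1.84 Å for C5-O7 and 1.72 Å for C5-O8 at the transition state. For reference, the path starts with C5-O8 at 1.34 Å at the reactant end of the path. It finishes with O8-C1 at 1.37 Å at the product end of the path.

Lengths are one gauge and bond orders are another. A word on definitions: charges are IAO charges and bond orders are Wiberg bond orders in the IAO basis. For the two bonds to O8 the calculation gives a bond order of 0.53 for O8-C1 at the transition state and a bond order of 0.52 for C5-O8. For the other new bond it gives a bond order of 0.38 for C5-O7. The former double bond shows a bond order of 1.26 for C1-O7. Averaged over the ring, the three forming and breaking bonds have made 46% of their change in bond order on average. On the shape of the profile, the path runs in one stage.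

How high is the climb? The convention comes before the number: barriers are counted from the separated molecules; unless something else is named they are given in electronic energy, in the gas phase, at B3LYP-D3(BJ)/def2-SVP. The calculation gives a barrier of 44.4 kcal/mol in electronic energy above the separated molecules at B3LYP-D3(BJ)/def2-SVP in the gas phase.

Now I go through the verdicts one by one. On the height: the blind forecast of 45.0 kcal/mol for the barrier in electronic energy above the separated molecules at B3LYP-D3(BJ)/def2-SVP in the gas phase came out 0.6 kcal/mol too high, which counts as a hit. On the new bond to O8: the blind forecast of 1.95 Å for O8-C1 at the transition state came out 0.24 Å too long. On the old bond to O8: the forecast of 1.90 Å for C5-O8 came out 0.18 Å too long. On the place of the saddle point along the path: the blind forecast that the transition state would be central holds: the saddle point is central.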